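Read off the drawn structures, the two reactants are the same enone but for one group. In the amino member, `C/[CH:1]=[C:9](/C)[C:4](=O)[CH2:6]N`, the carbonyl carbon C4 carries a methylene carbon C6 that bears an amino group; in the hydrogen member, `C/[CH:1]=[C:9](/C)[C:4](=O)[CH3:6]`, C6 is a plain methyl carbon. C4 is also bonded to C9, which carries a methyl group and is doubly bonded to C1, itself bearing a methyl group and a hydrogen. Written out for the amino member, the step is `C/[CH:1]=[C:9](/C)[C:4](=O)[CH2:6]N>>C[CH:1]([C:9](C)=[C:4]=O)[CH2:6]N`. In both members C6-C4 breaks and C6-C1 forms, and the four reacting atoms make a ring of four at the saddle point. In the product C4 is the middle carbon of a ketene unit and C1 is saturated. The varied group thus sits directly on C6, the one atom that gives up a bond and receives a new one.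

The forecaster reasoned that the migrating carbon would be short of electrons and radical-like while bound weakly to both of its partners. It reasoned that a bare methyl carbon could offer only its bonds to hydrogen as support. The nitrogen lone pair was expected to donate into that carbon at the saddle point, and the forecaster thought that the reactant would profit little from it. A slight weakening of the breaking bond by the same donation might help in the same direction. The forecaster concluded that the amino member should have the lower barrier.

For what comes next, energies are given in electronic energy at B3LYP-D3/TZVP in the gas phase, unless something else is named, and a barrier is counted from the reactant as the data set optimised it on its own. The energies are the RGD1 data set's own, at B3LYP-D3/TZVP; the set assigned each saddle point to its reaction with a trained classifier and reports no path followed from any of them at a DFT level; bond orders and charges are ours, at B3LYP-D3(BJ)/def2-SVP on the data set's geometries. On the effect of the one change, the calculation gives that the barrier in electronic energy at B3LYP-D3/TZVP in the gas phase (above the reactant as the data set optimised it on its own) of the amino member lies 1.4 kcal/mol below that of the hydrogen member. On which member reacts with less effort: the blind forecast that the amino member would have the lower barrier holds: the barrier in electronic energy at B3LYP-D3/TZVP in the gas phase (above the reactant as the data set optimised it on its own) for the hydrogen member, 85.0 kcal/mol, is higher than that for the amino member, 83.6 kcal/mol. On the size of the gap: the blind forecast of 4.0 kcal/mol for the gap by which the amino member would lie below the other, both barriers taken in electronic energy at B3LYP-D3/TZVP in the gas phase (above the reactant as the data set optimised it on its own), came out 2.6 kcal/mol too large.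

The two saddle points can now be set side by side. The group stands on C6, and the bond to ask about at once is the one to the carbonyl carbon. By the calculated geometries, C6-C4 at the transition state of the hydrogen member, 2.01 Å, is shorter than that bond at the transition state of the amino member, 2.12 Å. For the new bond, C6-C1 at the transition state of the amino member, 2.36 Å, is longer than that bond at the transition state of the hydrogen member, 2.21 Å. Within the amino member, C6-C1 at the transition state of the amino member, 2.36 Å, is longer than C6-C4, 2.12 Å; within the other, C6-C4 at the transition state of the hydrogen member, 2.01 Å, is shorter than C6-C1, 2.21 Å.

Distances say only part of it; by bond order is meant the Wiberg bond order in the IAO basis, at B3LYP-D3(BJ)/def2-SVP on the data set's geometries. On the shares of change, the mean share of their change in bond order that the two forming and breaking bonds have made at the transition state of the hydrogen member, 45%, and that at the transition state of the amino member, 44%, are about the same, and the transition state is central in both members. On how evenly the bonds change, the synchronicity at the transition state of the hydrogen member, 0.83, is larger than that at the transition state of the amino member, 0.69. For the energy between the two sides, the calculation gives that the reaction energy in electronic energy at B3LYP-D3/TZVP in the gas phase (between the molecules of the two sides, each as the data set optimised it on its own) for the hydrogen member, 6.5 kcal/mol, and that for the amino member, 6.2 kcal/mol, are about the same.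

Which length at the transition state goes along with the barrier in this pair? In this pair the lower barrier in electronic energy at B3LYP-D3/TZVP in the gas phase goes with the longer C6-C4 distance at the transition state.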